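I read the drawn structures before anything else. The alkene partner is `C[C:3](N)=[CH2:1]`. C3 carries a methyl group and an amino group, and C1 is the bare methylene end of the double bond. The ether partner is `C[O:2][CH3:8]`. O2 sits between two methyl groups, and C8 is one of them. The product is `C[O:2][C:3](C)(N)[CH2:1][CH3:8]`.

Now the bookkeeping. C8-C1 forms. O2-C3 forms. C8-O2 breaks. C3-C1 drops to a single bond. The reacting atoms C8, C1, C3 and O2 make a ring of four atoms at the transition state. I fix that and go on.

What would one expect from the structures alone? The forecaster reasoned that the amino group on C3 pushes electron density toward C1. It reasoned that C1 should therefore be the nucleophilic end and that C3 could carry positive charge. The forecaster thought that the methyl group must be handed over inside a four-centre arrangement where a clean backside displacement would be impossible. It reasoned that a strong carbon-oxygen bond would have to give while the new bonds are still long, so the barrier was expected to be high. The forecaster argued that attack of C1 on the methyl carbon should govern the event, so C8-C1 was expected to be long at the saddle point. It reasoned that O2 would bind C3 strongly only once charge has built there. O2-C3 was therefore expected to be the less advanced of the two new bonds.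

The energies are electronic energies at B3LYP-D3/TZVP in the gas phase, each side as the set optimised it, each molecule on its own: the energies and the saddle point come from the RGD1 data set, which assigned the saddle point to this reaction with a trained classifier and reports no path followed from it at a DFT level. Ours are the bond orders (Wiberg, IAO basis) and the IAO charges, at B3LYP-D3(BJ)/def2-SVP on the set's geometries.

I take the geometry of the ring. The optimised saddle point has 2.20 Å for C8-C1 and 2.34 Å for O2-C3 and 2.07 Å for C8-O2 at the transition state. On the new carbon-carbon contact: the forecast of 2.15 Å for C8-C1 is 0.05 Å shorter than the calculated value and counts as a hit. The forecast of 2.10 Å for O2-C3 is 0.24 Å shorter than the calculated value.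

How far has each bond come? In bond-order terms, C8-C1 stands at 44% of its change in bond order, and O2-C3 stands at 17% of its change in bond order. For the breaking bond, C8-O2 stands at 55% of its change in bond order. The two new bonds set side by side: the blind forecast that C8-C1 would be further along than O2-C3 at the transition state holds: at the transition state, C8-C1 is further along than O2-C3. What does the alkene bond look like? I find a C3-C1 bond order of 1.40 at the transition state. Averaged over the ring, the three forming and breaking bonds have made 39% of their change in bond order on average, and this is an early transition state.

Only now the energies. How high is the climb? The calculation gives a 75.4 kcal/mol barrier above the separate reactants. As for that height, the blind forecast of 48.0 kcal/mol for the barrier lies 27.4 kcal/mol under the calculated value. Next comes a reaction energy that comes to -22.8 kcal/mol. The way back has a reverse barrier above the product that comes to 98.2 kcal/mol. A second calculation, at the more reliable ωB97M-V/def2-TZVP//B3LYP-D3(BJ)/def2-SVP and with each molecule at its lowest located minimum, gives this step a forward barrier of 82.9 kcal/mol.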